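`O=[C:8]1NC[C@@H:5]1[OH:1]`

The bonds to be made and broken, C8-H5, C5-H5 and C5-C8, all stand in this reaction: `O=[C:8]1NC[C@@H:5]1[OH:1]>>O=[CH:8]NC[C-:5]=[OH+:1]`. By its class are meant the steps of two public data sets, computed anew, that share its pattern of bonds formed, broken and changed in order between the same elements.

What are you looking at on the left? It is a four-membered lactam, and you can walk its ring atom by atom: C8, the ring nitrogen, a methylene carbon, C5, and back to C8. C8 carries the carbonyl oxygen, so the amide group lies inside the ring. What sits at the other reacting carbon? C5 bears the hydroxyl group through O1, and it bears H5; its two remaining bonds go to C8 and to the methylene carbon, which makes C5 the one stereocentre of the molecule.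

Now take the changes one at a time. Which bond opens the ring? C5-C8 breaks, and the four-membered ring is gone. Where does H5 end up? C5-H5 breaks and C8-H5 forms, in the same step. And O1? O1-C5 rises to a double bond. The bonds from the nitrogen to C8 and to the methylene carbon stay as they are, and so does the bond from the methylene carbon to C5. At the saddle point, three of the four named atoms form a ring, and a bond that changes lies outside it.

What is new in the product? You now have an open chain. C8 is a formyl carbon bearing the former H5, and C5 has two neighbours, the methylene carbon and O1. C5 is drawn with a formal negative charge and O1, which keeps its own hydrogen, with a formal positive charge.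

Counted from the minimum at the reactant end of the path: electronic energies, gas phase, geometries from B3LYP-D3(BJ)/def2-SVP throughout. The barrier of this step: 81.8 kcal/mol at M06-2X/def2-TZVP; 80.8 kcal/mol at ωB97M-V/def2-TZVP; the move, -1.0 kcal/mol. Of its class 223 steps are computed alike: for them that move has a median of -0.8 kcal/mol, and eight of ten lie between -2.2 kcal/mol and -0.2 kcal/mol: this step lies inside that span. Add the class's median to a barrier at M06-2X/def2-TZVP: in eight of ten or more of these steps the sum lay within 1.4 kcal/mol of the barrier at ωB97M-V/def2-TZVP; on a next step of the class allow for as much. On this step itself 81.8 kcal/mol with the median added gives 81.0 kcal/mol, 0.2 kcal/mol from the 80.8 kcal/mol at ωB97M-V/def2-TZVP: within that allowance; taken as it is, the barrier at M06-2X/def2-TZVP misses that at ωB97M-V/def2-TZVP by 1.0 kcal/mol; this step is itself among the 223 steps counted.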